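In the drawn structures, the reacting atoms of the two molecules carry different groups. In `c1ccc([C:7]#[N+:2][S-:3])cc1` a chain runs from S3, which bears a formal negative charge, through N2, which bears a formal positive charge, to C7, and C7 holds the phenyl group. N2 and C7 are joined by a triple bond as drawn. In `Fc1ccc([C:8]#[CH:5])cc1` a triple bond joins C8, which holds the fluorophenyl group, to C5, which holds a hydrogen atom. Each molecule thus offers two reacting ends, so two pairings are possible. Both give a five-membered ring with a sulfur atom next to a nitrogen atom, and both keep the phenyl and fluorophenyl groups as substituents on that ring.

One pairing is `c1ccc([C:7]#[N+:2][S-:3])cc1.Fc1ccc([C:8]#[CH:5])cc1>>Fc1ccc(-[c:8]2[c:7](-c3ccccc3)[n:2][s:3][cH:5]2)cc1`. Here C7-C8 forms and S3-C5 forms, and the product `Fc1ccc(-[c:8]2[cH:5][s:3][n:2][c:7]2-c2ccccc2)cc1` has its two aryl-bearing ring carbons side by side. This is the substituted carbon at carbon path, with C8 bound to a carbon terminus. The other pairing is `c1ccc([C:7]#[N+:2][S-:3])cc1.Fc1ccc([C:8]#[CH:5])cc1>>Fc1ccc(-[c:8]2[s:3][n:2][c:7](-c3ccccc3)[cH:5]2)cc1`. Here C7-C5 forms and S3-C8 forms, and the product `Fc1ccc(-[c:8]2[cH:5][c:7](-c3ccccc3)[n:2][s:3]2)cc1` has C8 bound to sulfur, with C5 standing between C8 and C7. This is the substituted carbon at sulfur path.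

The forecaster reasoned that the pairing through C7-C8 would force the phenyl and fluorophenyl rings into adjacent positions already at the transition state. It thought that both rings would be twisted out of conjugation there, at a cost in energy. The forecaster reasoned that the other pairing would send the long-reaching sulfur to C8 and the slim C7 to the open C5 end. It reasoned that the two rings would then lie across the ring from each other and would stay coplanar with it. The forecaster judged that sulfur meeting C8 would also be the more favorable orbital match. The forecaster expected that the substituted carbon at sulfur path would have the lower barrier, and that a clear gap would separate the two paths.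

The level is ωB97M-V/def2-TZVP//B3LYP-D3(BJ)/def2-SVP in the gas phase, the energies are given in electronic energy and a barrier is counted from the separated molecules, unless something else is named. The blind forecast that the substituted carbon at sulfur path would have the lower barrier does not hold: the barrier in electronic energy above the separated molecules at ωB97M-V/def2-TZVP//B3LYP-D3(BJ)/def2-SVP in the gas phase on the substituted carbon at sulfur path, 11.9 kcal/mol, is higher than that on the substituted carbon at carbon path, 9.7 kcal/mol. Next, the size of the gap. The blind forecast of 3.0 kcal/mol for the gap by which the substituted carbon at sulfur path would lie below the other, both barriers taken in electronic energy above the separated molecules at ωB97M-V/def2-TZVP//B3LYP-D3(BJ)/def2-SVP in the gas phase, came out 5.2 kcal/mol too large.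

Each path can now be followed to its saddle point. By bond order is meant the Wiberg bond order in the IAO basis, by charge the IAO charge, at B3LYP-D3(BJ)/def2-SVP. The optimised structure of one saddle point has 2.39 Å for C7-C8 and 2.52 Å for S3-C5 at the transition state of the substituted carbon at carbon path. On its two alkyne carbons the calculation places -0.09 e on C8 and -0.21 e on C5. The rival saddle point has 2.23 Å for C7-C5 and 2.92 Å for S3-C8 at the transition state of the substituted carbon at sulfur path. Its two alkyne carbons carry -0.25 e on C5 and -0.01 e on C8. The transition state is early in both paths.

Setting the two paths side by side, the barrier in electronic energy above the separated molecules at ωB97M-V/def2-TZVP//B3LYP-D3(BJ)/def2-SVP in the gas phase of the substituted carbon at carbon path lies 2.2 kcal/mol below that of the substituted carbon at sulfur path. The substituted carbon at carbon path is favoured over the substituted carbon at sulfur path, of the paths computed. The products offer a comparison of their own: the reaction energy in electronic energy between the separate, relaxed molecules of the two sides at ωB97M-V/def2-TZVP//B3LYP-D3(BJ)/def2-SVP in the gas phase on the substituted carbon at sulfur path, -85.9 kcal/mol, and that on the substituted carbon at carbon path, -84.9 kcal/mol, are about the same. A second pair of barriers stands beside these: the barrier in electronic energy above the separated molecules at B3LYP-D3(BJ)/def2-SVP in the gas phase on the substituted carbon at sulfur path, 6.9 kcal/mol, and that on the substituted carbon at carbon path, 6.1 kcal/mol, are about the same.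

Two atoms of the sulfur-bearing reactant remain to be compared. The charge on C7 at the transition state of the substituted carbon at sulfur path, 0.12 e, and that at the transition state of the substituted carbon at carbon path, 0.12 e, are about the same. The charge on S3 at the transition state of the substituted carbon at carbon path, 0.08 e, is more positive than that at the transition state of the substituted carbon at sulfur path, 0.02 e. Does the charge on S3 at the transition state go along with the barrier in this pair?

In this pair the lower barrier in electronic energy above the separated molecules at ωB97M-V/def2-TZVP//B3LYP-D3(BJ)/def2-SVP in the gas phase goes with the more positive charge on S3 at the transition state.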